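Start with what is drawn. In `C/[N+:4]([CH2-:9])=[CH:7]/[C:3](C)=[O:10]` the nitrogen N4 carries a methyl group and a formal positive charge. On one side of it sits the methylene C9 with a formal negative charge, on the other side C7, which bears an acetyl group through C3. The partner `C[C:6]#[C:1]Br` is an alkyne with bromine on C1 and a methyl group on C6.

Which bonds must change? C7-C1 forms and C9-C6 forms. The product `C[C:3](=[O:10])[C@@H:7]1[C:1](Br)=[C:6](C)[CH2:9][N:4]1C` is a five-membered ring that holds N4, with the acetyl group still on C7 and bromine still on C1.

How high would the climb be? The forecaster reasoned that the acetyl group stabilises the ylide and so should make it less reactive. It reasoned that the alkyne would offer only a little help, since it lacks a strongly withdrawing group. A moderate barrier was therefore expected.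

How much energy would be set free? The forecaster argued that trading a charged dipole and a triple bond for two new single bonds should release a lot. It thought that the lost stabilisation by the acetyl group would trim this gain somewhat.

A convention comes before any energy: unless something else is named, an energy here is an electronic energy at ωB97M-V/def2-TZVP on geometries from B3LYP-D3(BJ)/def2-SVP in the gas phase, and a barrier is counted from the separated molecules.

For the saddle point, with the acetyl carbonyl group s-cis to the reacting N4-C7 double bond, the calculation gives a 7.2 kcal/mol barrier in electronic energy above the separated molecules at ωB97M-V/def2-TZVP//B3LYP-D3(BJ)/def2-SVP in the gas phase. The blind forecast of 17.0 kcal/mol for the barrier in electronic energy above the separated molecules at ωB97M-V/def2-TZVP//B3LYP-D3(BJ)/def2-SVP in the gas phase was 9.8 kcal/mol too high.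

Across the whole step the computed structures yield a reaction energy in electronic energy between the separate, relaxed molecules of the two sides at ωB97M-V/def2-TZVP//B3LYP-D3(BJ)/def2-SVP in the gas phase that comes to -75.2 kcal/mol. On that quantity, the blind forecast of -60.0 kcal/mol for the reaction energy in electronic energy between the separate, relaxed molecules of the two sides at ωB97M-V/def2-TZVP//B3LYP-D3(BJ)/def2-SVP in the gas phase was 15.2 kcal/mol too high.

From where is the barrier counted? The two partners can also form a complex, and with that starting point the same saddle point has a 13.5 kcal/mol barrier in electronic energy above the complex of the two partners at ωB97M-V/def2-TZVP//B3LYP-D3(BJ)/def2-SVP in the gas phase.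

What do other levels make of the same geometries? Side by side, the barrier in electronic energy above the separated molecules in the gas phase, always with the saddle point and the minima on both sides as optimised at B3LYP-D3(BJ)/def2-SVP, comes to 3.4 kcal/mol at B3LYP-D3(BJ)/def2-SVP, 2.2 kcal/mol at B3LYP-D3(BJ)/6-31G(d), 4.9 kcal/mol at M06-2X/6-31G(d), 5.6 kcal/mol at PBE0-D3(BJ)/def2-TZVP and 7.2 kcal/mol at ωB97M-V/def2-TZVP.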